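On seeing `O=Cc1ccc(/[N:5]=[CH:8]/[O:2][c:7]2ccccc2)cc1>>O=Cc1ccc([N:5]([CH:8]=[O:2])[c:7]2ccccc2)cc1`, the forecaster thought that the imine nitrogen N5 would attack the ring carbon C7 as a nucleophile, and that O2 would depart as the leaving group. As drawn, from left to right, this step is a Chapman rearrangement.

The reactant carries a phenyl ring on O2 and, on N5, a second ring that bears the aldehyde group para to the nitrogen. C8 holds one hydrogen and stands between N5 and O2. The phenyl ring is attached through C7, and the ring with the aldehyde group stays on N5 on both sides of the arrow. In the product N5 holds both rings and C8 has become the carbon of a formyl group. As drawn, the C7-O2 bond breaks and the new C7-N5 bond forms, while O2-C8 rises to a double bond and C8-N5 drops to a single bond.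

The forecaster pictured N5, C8, O2 and C7 in one tight cyclic arrangement. It reasoned that this arrangement would force a poor approach of the nitrogen, nearly in the plane of the ring. The forecaster judged that the difficulty of pushing a nucleophile onto an unactivated phenyl ring would set the barrier. The forecaster argued that the migrating ring would offer no withdrawing group to stabilise the negative charge building on C7 and on the ortho and para positions. The aldehyde group on the other ring should pull electron density from the nitrogen lone pair, and that should leave N5 a weaker nucleophile. The forecaster concluded that these effects would all push the barrier up. For the transition state, the forecaster expected C7 to sit roughly midway between O2 and N5. It assumed that bond making and bond breaking would run nearly in step inside so tight an arrangement. It reasoned that no strongly stabilising group would let one side run ahead. Both partial bonds should be long and of similar length. The forecaster concluded that the transition state would be central in position.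

The opening question for the calculation is the height of the barrier. The level is PBE0-D3(BJ)/def2-TZVP//B3LYP-D3(BJ)/def2-SVP in the gas phase and the energies are given in electronic energy with zero-point energy, unless something else is named; a barrier is counted from the minimum at the reactant end of the path. The climb to the saddle point comes out as a 42.4 kcal/mol barrier in electronic energy with zero-point energy above the minimum at the reactant end of the path at PBE0-D3(BJ)/def2-TZVP//B3LYP-D3(BJ)/def2-SVP in the gas phase. The blind forecast of 40.0 kcal/mol for the barrier in electronic energy with zero-point energy above the minimum at the reactant end of the path at PBE0-D3(BJ)/def2-TZVP//B3LYP-D3(BJ)/def2-SVP in the gas phase came out 2.4 kcal/mol too low. Beyond the saddle point the path runs on to `O=Cc1ccc(N(C=O)c2ccccc2)cc1`, with a -16.0 kcal/mol reaction energy in electronic energy with zero-point energy between the minima at the two ends of the path at PBE0-D3(BJ)/def2-TZVP//B3LYP-D3(BJ)/def2-SVP in the gas phase.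

Next comes the geometry of the two bonds that change at C7. The bond that breaks starts out with C7-O2 at 1.39 Å at the reactant end of the path. The optimised saddle point has C7-O2 at 1.82 Å at the transition state. On this distance, the forecast of 1.93 Å for C7-O2 came out 0.11 Å too long, which counts as a hit. The bond that forms closes the path with C7-N5 at 1.43 Å at the product end of the path. The same saddle point has C7-N5 at 1.93 Å at the transition state. The forecast of 1.93 Å for C7-N5 came out exactly right, which counts as a hit.

How far have the bonds come at the saddle point? Bond orders are Wiberg bond orders in the IAO basis and charges are IAO charges, at B3LYP-D3(BJ)/def2-SVP. The two bonds at C7 stand with a bond order of 0.45 for C7-N5 at the transition state and a bond order of 0.49 for C7-O2. The other two bonds of the cyclic arrangement stand with a bond order of 1.39 for O2-C8 and a bond order of 1.50 for C8-N5. In terms of progress, C7-N5 has made 45% of its change in bond order, and C7-O2 has made 49% of its change in bond order. The two forming and breaking bonds have made 47% of their change in bond order on average. C7-O2 and C7-N5 are about equally far along at the transition state. Along the path the bonds change in one stage. As for the position of the saddle point on the path, the blind forecast that the transition state would be central holds: this is a central transition state.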